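How far does the barrier of the step `N[C:3](=O)[O:6]/[CH:2]=[CH:4]/O>>N[C:3](=O)[C@H:4](O)[CH:2]=[O:6]` differ between two levels of theory on one set of geometries, does this step go with its class, and what is to be allowed for on a next step of the class? The reactant is a carbamate: C3 bears an amino group and a carbonyl oxygen and is linked through O6 to the alkene carbon C2, which carries one hydrogen. C4, the other alkene carbon, carries one hydrogen and a hydroxyl group. The bonds that change in this step: a carbon-carbon bond forms, a carbon-oxygen bond breaks, a carbon-oxygen single bond becomes a double bond and a carbon-carbon double bond becomes a single bond; the members of its class, steps that start from one molecule, drawn from a public data set and recomputed here, share this pattern. Of a structure only the changing bonds, and which of them have an atom in common, decide on membership; 10 non-hydrogen atoms is the largest member's size. In the reactant C3 and C4 stand three bonds apart, along the chain C3, O6, C2, C4, and the new bond joins the two ends of this chain. The carbonyl carbon C3 exchanges its partner in the same step: C3-O6 breaks and C3-C4 forms. C2-O6 rises to a double bond, and C2-C4 drops to a single bond. At the saddle point the reacting atoms C3, O6, C2 and C4 form a ring of four atoms. The product holds an amide and an aldehyde in one molecule: C4 is now a stereocentre that bears the amide carbon C3, the aldehyde carbon C2, the hydroxyl group and one hydrogen, and O6 is now the carbonyl oxygen of C2. Electronic energies in the gas phase, barriers from the minimum at the reactant end of the path; both levels on geometries from B3LYP-D3(BJ)/def2-SVP. The barrier of this step: 61.0 kcal/mol at B3LYP-D3(BJ)/def2-SVP; 62.4 kcal/mol at ωB97M-V/def2-TZVP; the move, +1.4 kcal/mol. For that change the class's median is +1.4 kcal/mol over 82 steps computed alike; eight of ten lie between -0.2 kcal/mol and +2.8 kcal/mol; this step lies inside that span. The class's median move, +1.4 kcal/mol, is smaller than the allowance, so it is the allowance that counts; the barrier at ωB97M-V/def2-TZVP of a next step computed alike is estimated by its barrier at B3LYP-D3(BJ)/def2-SVP with the class's median added, give or take 1.6 kcal/mol: it held in eight of ten or more of these steps. For this step the sum of 61.0 kcal/mol and the median is 62.4 kcal/mol; the barrier at ωB97M-V/def2-TZVP is 62.4 kcal/mol, 0.0 kcal/mol away, within the allowance; without the median the distance is 1.4 kcal/mol. This step is one of the 82 steps counted.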